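`CCC(=O)[C@@H](C)[c:6]1[n:4][s:7][c:9](=O)[o:5]1`

Let's start with what is on the board. We have a five-membered ring of C6, N4, S7, C9 and O5. C9 sits between S7 and O5 and carries a carbonyl oxygen outside the ring. C6 sits between N4 and O5 and carries the side chain, a branched carbon with a methyl group and an ethyl ketone. The ketone carbon stands two bonds from C6.

We write the reaction out in full: `CCC(=O)[C@@H](C)[c:6]1[n:4][s:7][c:9](=O)[o:5]1>>CCC(=O)[C@@H](C)[C:6]#[N+:4][S-:7].O=[C:9]=[O:5]`

As drawn, from left to right, this step is a loss of carbon dioxide from a 1,3,4-oxathiazol-2-one to a nitrile sulfide.

Reading across, we see C6-O5 and S7-C9 break, C9-O5 rises to a double bond and C6-N4 rises to a triple bond. What should all this cost? The forecaster reasoned that breaking two ring bonds at once would cost energy before the product dipole had formed. The forecaster argued that carbon dioxide should repay much of that cost. The nitrile sulfide was expected to be a reactive dipole with a weak nitrogen-sulfur bond, so the overall change should still be uphill.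

Before any number goes up, we fix our terms. What follows is electronic energy at ωB97M-V/def2-TZVP on geometries from B3LYP-D3(BJ)/def2-SVP in the gas phase wherever nothing else is named, with each barrier counted from the reactant at its lowest located minimum.

How high is the saddle point, then? The climb comes out in the calculation as a barrier of 40.5 kcal/mol in electronic energy above the reactant at its lowest located minimum at ωB97M-V/def2-TZVP//B3LYP-D3(BJ)/def2-SVP in the gas phase. The blind forecast of 33.0 kcal/mol for the barrier in electronic energy above the reactant at its lowest located minimum at ωB97M-V/def2-TZVP//B3LYP-D3(BJ)/def2-SVP in the gas phase came out 7.5 kcal/mol too low.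

We take the kinds of energy in turn. Zero-point energy comes in first, and we reach a barrier of 38.6 kcal/mol in electronic energy with zero-point energy above the reactant at its lowest located minimum at ωB97M-V/def2-TZVP//B3LYP-D3(BJ)/def2-SVP in the gas phase. For enthalpy we write down a barrier of 39.0 kcal/mol in enthalpy above the reactant at its lowest located minimum at ωB97M-V/def2-TZVP//B3LYP-D3(BJ)/def2-SVP in the gas phase. Free energy with every mode harmonic brings us to a barrier of 37.5 kcal/mol in free energy (harmonic, 1 atm) above the reactant at its lowest located minimum at ωB97M-V/def2-TZVP//B3LYP-D3(BJ)/def2-SVP in the gas phase. Switching the standard state, we have a barrier of 37.5 kcal/mol in free energy (harmonic, 1 M) above the reactant at its lowest located minimum at ωB97M-V/def2-TZVP//B3LYP-D3(BJ)/def2-SVP in the gas phase.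

Grimme's treatment of low modes places each vibration's entropy between that of a harmonic oscillator and that of a free rotor, closer to the rotor the softer the vibration, while zero-point energy and enthalpy stay harmonic. With that treatment we have a barrier of 37.8 kcal/mol in free energy (low modes after Grimme, 1 atm) above the reactant at its lowest located minimum at ωB97M-V/def2-TZVP//B3LYP-D3(BJ)/def2-SVP in the gas phase. At the other standard state the board reads a barrier of 37.8 kcal/mol in free energy (low modes after Grimme, 1 M) above the reactant at its lowest located minimum at ωB97M-V/def2-TZVP//B3LYP-D3(BJ)/def2-SVP in the gas phase.

Now the start of the count. Every barrier so far starts from the reactant at its lowest located minimum. The minimum at the reactant end of the path is a starting point of its own, and from it we have a barrier of 39.1 kcal/mol in electronic energy above the minimum at the reactant end of the path at ωB97M-V/def2-TZVP//B3LYP-D3(BJ)/def2-SVP in the gas phase.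

Where does the step lead?

We first note a reaction energy in electronic energy between the minima at the two ends of the path at B3LYP-D3(BJ)/def2-SVP in the gas phase that comes to 8.8 kcal/mol. The calculation then has a reaction energy in electronic energy between the minima at the two ends of the path at ωB97M-V/def2-TZVP//B3LYP-D3(BJ)/def2-SVP in the gas phase that comes to 16.8 kcal/mol. We close on a reaction energy in electronic energy between the separate, relaxed molecules of the two sides at ωB97M-V/def2-TZVP//B3LYP-D3(BJ)/def2-SVP in the gas phase that comes to 22.1 kcal/mol. The blind forecast of 9.0 kcal/mol for the reaction energy in electronic energy between the separate, relaxed molecules of the two sides at ωB97M-V/def2-TZVP//B3LYP-D3(BJ)/def2-SVP in the gas phase came out 13.1 kcal/mol too low.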